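What could the forecaster see, and what was hidden? It saw the ether `[CH2:8]=[CH:6][CH2:3][O:11][c:7]1[cH:4][cH:2][cH:5]c(CC)c1`, the dienone `C=CC[C@H]1C=CC(CC)=CC1=O`, the list of bonds that change, and the word boat for the arrangement asked for. It saw no length, no bond order and no energy.

The drawn structures alone say this. The allyl group hangs on O11 through C3. O11-C3 breaks. C4-C8 forms, and C4 is the ring carbon next to C7, which carries the oxygen. C7-O11 rises to a double bond. C3-C6 rises to a double bond, while C6-C8 drops to a single bond. The ethyl group sits elsewhere on the ring, on a carbon that has no label.

From there the forecaster reasoned toward a barrier. It thought that the product, a dienone without the benzene ring, should lie above the ether in enthalpy. It reasoned that a boat eclipses the two allylic ends, and that this should cost energy relative to a chair. The forecaster assumed a chair value for a plain allyl aryl ether and expected the boat to stand somewhat above it. The ethyl group was thought to be a remote weak donor that should leave the barrier almost unchanged.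

On the lengths, the forecaster pictured both changing bonds as long and partial. It expected the breaking bond to oxygen to be somewhat stretched. It expected the forming bond between carbons to be the longer of the two, and it reasoned that the eclipsed boat would keep the ends apart. The forecaster judged that breaking and forming would both be partway, so it guessed a central transition state.

What has to be known first? The geometry at the saddle point, where six of the labelled atoms form a ring in the boat shape. For the forming bond the optimised structure has C4-C8 measuring 2.27 Å at the transition state, against C4-C8 measuring 1.56 Å at the product end of the path. On this distance, the blind forecast of 2.25 Å for C4-C8 at the transition state is 0.02 Å shorter than the calculated value and counts as a hit. And the bond to oxygen? It starts with O11-C3 measuring 1.42 Å at the reactant end of the path, and the saddle point shows O11-C3 measuring 2.19 Å at the transition state. The forecast of 1.95 Å for O11-C3 is 0.24 Å shorter than the calculated value.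

Lengths alone do not tell how far each bond has come, and that takes bond orders. A word on definitions: bond orders are Wiberg bond orders in the IAO basis and charges are IAO charges, at B3LYP-D3(BJ)/def2-SVP. The saddle point carries a C4-C8 bond order of 0.34 at the transition state and an O11-C3 bond order of 0.26. In terms of progress, C4-C8 has covered 36% of the way to its product bond order, while O11-C3 has covered 73% of the way to its product bond order. Which of the two moves sooner? Along the path O11-C3 changes before C4-C8, and the path has a single stage. What of the oxygen that is let go? It bears -0.33 e on O11 at the reactant end of the path and -0.46 e on O11 at the transition state. Where, then, does the saddle point sit between the two ends? Averaged, the two forming and breaking bonds have made 54% of their change in bond order on average. As to its place on the path, the blind forecast that the transition state would be central holds: the saddle point is central.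

Only now the energies, and they need a convention: unless something else is named, an energy here is an enthalpy at ωB97X-D/def2-SVP on geometries from B3LYP-D3(BJ)/def2-SVP in the gas phase, and a barrier is counted from the minimum at the reactant end of the path. How does the product end compare with the ether? The calculation finds a reaction energy in enthalpy between the minima at the two ends of the path at ωB97X-D/def2-SVP//B3LYP-D3(BJ)/def2-SVP in the gas phase that comes to 8.9 kcal/mol. How much does the height of the climb depend on the functional? One answer is a barrier of 35.3 kcal/mol in enthalpy above the minimum at the reactant end of the path at B3LYP-D3(BJ)/def2-SVP in the gas phase. Another is a barrier of 44.4 kcal/mol in enthalpy above the minimum at the reactant end of the path at M06-2X/6-31G(d)//B3LYP-D3(BJ)/def2-SVP in the gas phase. The value to be judged is a barrier of 43.9 kcal/mol in enthalpy above the minimum at the reactant end of the path at ωB97X-D/def2-SVP//B3LYP-D3(BJ)/def2-SVP in the gas phase. Set against it, the blind forecast of 37.0 kcal/mol for the barrier in enthalpy above the minimum at the reactant end of the path at ωB97X-D/def2-SVP//B3LYP-D3(BJ)/def2-SVP in the gas phase lies 6.9 kcal/mol under the calculated value.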